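Student: Can you walk me along the path of `N#C[C@H:2]1[C:6](=O)[CH:3]=[C:9]1c1ccncc1>>N#C/[CH:2]=[C:9](\c1ccncc1)[CH:3]=[C:6]=O`, bond by bond?

Tutor: C6-C2 has to break, and no bond between new partners has to be made. Let us read both sides of the drawing atom by atom. On the left stands a four-membered ring. Going round it, the atoms are C2, C6, C3 and C9. C2 carries the cyano group and one hydrogen, C6 carries the carbonyl oxygen, C3 carries one hydrogen, and C9 carries the pyridine ring. The ring's double bond joins C3 and C9. On the right the ring is gone, and the carbons form an open chain that runs C2, C9, C3, C6. The cyano group is still on C2, the oxygen still on C6, the pyridine ring still on C9. The drawing also asks for changes among the bonds that stay: C6-C3 rises to a double bond, C9-C2 rises to a double bond, and C3-C9 drops to a single bond. You can check each of these by comparing the two drawings atom by atom.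

As drawn, from left to right, this step is an electrocyclic ring opening of a cyclobutenone to a vinylketene.

Now we can walk the path, and two conventions come along. To begin with, by bond order is meant the Wiberg bond order in the IAO basis. Also, unless the sentence names something else, read every energy as electronic energy at B3LYP-D3(BJ)/def2-SVP in the gas phase and every barrier as measured from the minimum at the reactant end of the path.

Look at C6-C2, the bond that has to break. At 23% of the stretch of the path in which the bonds change, the electronic energy at B3LYP-D3(BJ)/def2-SVP in the gas phase is 10.8 kcal/mol above the minimum at the reactant end of the path, with C6-C2 at 1.80 Å (bond order 0.72).

At what place on the stretch does C6-C2 reach the midpoint of its change? C6-C2 reaches half of its change at 53% of the stretch of the path in which the bonds change.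

Where does the transition state lie? The transition state lies at 58% of that stretch.

How far has C6-C2 changed at that saddle point? At the transition state the breaking bond stands at 58% of its change in bond order; under 40% counts as early and over 60% as late, so it is central; the per cent of the stretch measures something else, the place on the way.

How high is the barrier? The climb comes out as a 17.9 kcal/mol barrier at B3LYP-D3(BJ)/def2-SVP in the gas phase, in electronic energy, above the minimum at the reactant end of the path. Beside it stands a 21.6 kcal/mol barrier at ωB97M-V/def2-TZVP//B3LYP-D3(BJ)/def2-SVP in the gas phase, in electronic energy, above the minimum at the reactant end of the path. The path has a single stage.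

Back to C6-C2 beyond the saddle point. At 74% of the stretch of the path in which the bonds change, the electronic energy at B3LYP-D3(BJ)/def2-SVP in the gas phase is 15.4 kcal/mol above the minimum at the reactant end of the path, with C6-C2 at 2.26 Å (bond order 0.22). The point at 74% of that stretch is not the path's end: its energy stands 20.3 kcal/mol above the minimum at the product end of the path. The calculation gives a -4.9 kcal/mol reaction energy at B3LYP-D3(BJ)/def2-SVP in the gas phase, in electronic energy, between the minima at the two ends of the path.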